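Student: How much does the barrier of this fragmentation move when the same saddle point is taken to other levels of theory?

Tutor: Start with the bonds, then come to the energies. In `C=C([N:4]=[O:9])[C:7](=C)[CH2:8][OH:2]` two bonds have to be made and two have to be given up. C7-N4 forms, and with it a ring of three atoms closes in the product, made of N4, C7 and the carbon that already carries N4. O9-H2 forms, which turns the nitroso oxygen into a hydroxyl oxygen on N4. C8-C7 breaks, and this cuts the hydroxymethyl carbon away from the diene skeleton. O2-H2 breaks, which frees the hydrogen that O9 takes up. C8-O2 rises to a double bond, and N4-O9 drops to a single bond. What leaves is `[CH2:8]=[O:2]`, and what remains is `C=C1[C:7](=C)[N:4]1[OH:9]`. At the saddle point the reacting atoms form a ring of six atoms: N4, O9, H2, O2, C8 and C7.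

The saddle point and the minima on both sides were optimised at B3LYP-D3(BJ)/def2-SVP in the gas phase; every other level is a single point on those geometries. Two questions are open. How high is the climb at the geometry's own level, and what does each of the other levels make of it? How large is each shift against the geometry's own level?

Before any energy, the convention: energies are given in electronic energy at B3LYP-D3(BJ)/def2-SVP in the gas phase, unless something else is named, and a barrier is counted from the minimum at the reactant end of the path.

Now the barriers. The calculation gives this: with the saddle point and the minima on both sides kept as optimised at B3LYP-D3(BJ)/def2-SVP, the barrier in electronic energy above the minimum at the reactant end of the path in the gas phase comes to 75.7 kcal/mol at B3LYP-D3(BJ)/def2-SVP, 76.0 kcal/mol at B3LYP/def2-SVP, 83.2 kcal/mol at M06-2X/def2-TZVP and 84.7 kcal/mol at ωB97M-V/def2-TZVP.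

The reaction energies come next, in the same order of levels. At the geometry's own level the calculation gives a 38.7 kcal/mol reaction energy in electronic energy between the minima at the two ends of the path at B3LYP-D3(BJ)/def2-SVP in the gas phase. With the dispersion term left out it gives a 36.7 kcal/mol reaction energy in electronic energy between the minima at the two ends of the path at B3LYP/def2-SVP//B3LYP-D3(BJ)/def2-SVP in the gas phase. The third level yields a 38.3 kcal/mol reaction energy in electronic energy between the minima at the two ends of the path at M06-2X/def2-TZVP//B3LYP-D3(BJ)/def2-SVP in the gas phase. The fourth yields a 40.7 kcal/mol reaction energy in electronic energy between the minima at the two ends of the path at ωB97M-V/def2-TZVP//B3LYP-D3(BJ)/def2-SVP in the gas phase.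

Then the shifts of the barrier. As for the dispersion term, at B3LYP-D3(BJ)/def2-SVP, in electronic energy, the D3(BJ) dispersion term moves the barrier, counted from the minimum at the reactant end of the path, by 0.2 kcal/mol, which counts as about the same. For the third level, set against B3LYP-D3(BJ)/def2-SVP, M06-2X/def2-TZVP//B3LYP-D3(BJ)/def2-SVP raises the barrier, counted from the minimum at the reactant end of the path, by 7.5 kcal/mol, both in electronic energy in the gas phase. For the fourth level, set against B3LYP-D3(BJ)/def2-SVP, ωB97M-V/def2-TZVP//B3LYP-D3(BJ)/def2-SVP raises the barrier, counted from the minimum at the reactant end of the path, by 9.0 kcal/mol, both in electronic energy in the gas phase.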